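Notes to self on two drawn reactions. The 3-chlorophenyl member is `Clc1cccc(C(c2cccc(Cl)c2)[S@H+:4][SiH2-:6])c1>>Clc1cccc(C(c2cccc(Cl)c2)[S:4][SiH3:6])c1`, and the methoxymethyl member is `COCC(COC)[S@@H+:4][SiH2-:6]>>COCC(COC)[S:4][SiH3:6]`.

The two reactions drawn here belong to one class: read from left to right, each is a shift of a hydrogen from sulfur to silicon in the Lewis adduct of a silylene with a single thiol molecule, the second half of the insertion into the S-H bond, computed in the gas phase.

Same in both: the reacting core. S4 is a sulfur with three bonds, to H4, to Si6 and to a carbon, and it is drawn with a formal plus charge. Si6 is a silicon with a formal minus charge, bonded to S4 and to two hydrogens. In each reaction the S4-H4 bond breaks and the Si6-H4 bond forms. A single line joins S4 to Si6 on both sides of the arrow. The carbon on S4 has no label; it carries one hydrogen and two identical arms, and no bond to it forms or breaks.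

Those arms are the one thing that differs. In the 3-chlorophenyl member each arm is a six-membered benzene ring with a chlorine at position three, counted from the ring carbon attached to the central carbon. In the methoxymethyl member each arm is a methylene bonded to the oxygen of a methoxy group. Each molecule has two copies of the changed group, and both stand on the carbon next to S4, off the reacting atoms themselves.

The products are neutral, and the formal charges are gone. S4 now has two bonds, one to that carbon and one to Si6, and Si6 carries three hydrogens, the former H4 among them.

The energies in both media rest on the geometries optimised in the gas phase; both members' barriers are counted from the reactant at its lowest located minimum; the kind of energy and the level stay the same throughout: electronic energy, at B3LYP-D3(BJ)/def2-SVP; at 1.0 kcal/mol or less a gap counts as too close to call.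

The barriers in the gas phase are 15.4 kcal/mol for the 3-chlorophenyl member and 17.8 kcal/mol for the methoxymethyl member: the two lie 2.4 kcal/mol apart, and the 3-chlorophenyl member has the lower barrier.

In a conductor-like polarizable continuum model of toluene, the 3-chlorophenyl member has a barrier of 17.6 kcal/mol and the methoxymethyl member one of 19.1 kcal/mol; the 3-chlorophenyl member's is the lower by 1.5 kcal/mol.

From the gas phase to the conductor-like model of toluene the 3-chlorophenyl member's barrier moves by +2.2 kcal/mol and the methoxymethyl member's by +1.3 kcal/mol; taken as the methoxymethyl member's barrier less the 3-chlorophenyl member's, the gap is +2.4 kcal/mol in the gas phase and +1.5 kcal/mol in the conductor-like model of toluene, a move of 0.9 kcal/mol.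

Taking the counted pairs of the class together, 123 pairs of 117 reactions, 2.1 kcal/mol is the median size of a barrier's move and 0.2 kcal/mol that of a gap's; eight of ten gaps move by 0.4 kcal/mol or less; taken over the 50 pairs whose gap is called in the gas phase: the same order in the conductor-like model of toluene in 43, the other order in none, too close to call in 7; the class's count takes in this pair too.

Turning to a further pair of the class, the gap in the gas phase carries over to the conductor-like model of toluene as it is, within 0.4 kcal/mol in eight cases of ten; a single barrier is another matter: its median move, 2.1 kcal/mol, is at least twice the gap's, 0.2 kcal/mol; none of these numbers says how accurate the continuum model is.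

This pair's gap moves by 0.9 kcal/mol, beyond the allowance of 0.4 kcal/mol; and the order stands: the lower barrier is the 3-chlorophenyl member's in the gas phase and in the conductor-like model of toluene.

How often such an estimate holds was counted on some computed cases of the class; for further cases it may hold less often.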